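The bonds to look at in `C[C@:6]12C[C@H](C3CC3)[C@H:7]([CH:8]=[N:9]1)[N:4]=[N:5]2>>C[C:6]1=[N:9][CH:8]=[CH:7][C@@H](C2CC2)C1.[N:4]#[N:5]` are C6-N5 and N4-C7, and both of them break. As drawn, from left to right, this step is a retro-Diels-Alder loss of dinitrogen from the bicyclic adduct of an azine and an alkene. The left side is a single molecule, a bicycle with three bridges of two atoms each, strung between two bridgehead carbons. Those bridgeheads are C6 and C7. One bridge is the pair N4 and N5, held by a double bond; N5 is bonded to C6 and N4 to C7. A second bridge runs from C7 through C8, a carbon with one hydrogen, to N9 and on to C6, with a double bond between C8 and N9. The third bridge is a methylene on C6 and, next to it, a ring carbon that carries a cyclopropyl group and is bonded to C7. C6 also bears a methyl group, and C7 one hydrogen. The right side has two molecules: dinitrogen, made of N4 and N5, and a six-membered ring holding N9 as its one nitrogen. No pair of atoms on the right is newly joined: what is new there are added bonds between neighbours. C6-N9 rises to a double bond. C7-C8 rises to a double bond. C8-N9 drops to a single bond. N5-N4 rises to a triple bond. Reaction energies are differences between the separate, relaxed molecules of the two sides; the comparison is of electronic energies in the gas phase; the two levels differ in how the energy is computed, not in the structures: the geometries are those of B3LYP-D3(BJ)/def2-SVP. This step's reaction energy is -36.4 kcal/mol at M06-2X/def2-TZVP and -34.1 kcal/mol at ωB97M-V/def2-TZVP: a shift of +2.3 kcal/mol. Among the 538 steps counted for this class, shifts run from +1.8 kcal/mol to +2.5 kcal/mol in eight cases of ten, with a median of +2.1 kcal/mol; this step, one of those counted, lies inside that span. As to a further step of the class, its reaction energy at M06-2X/def2-TZVP plus 2.1 kcal/mol stands for the one at ωB97M-V/def2-TZVP, allowing 0.4 kcal/mol (how far that span reaches from its median); that margin is on the change of level alone. This step by the rule: -36.4 kcal/mol plus 2.1 kcal/mol comes to -34.3 kcal/mol, where ωB97M-V/def2-TZVP gives -34.1 kcal/mol; the two values lie 0.2 kcal/mol apart, inside the margin.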